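`C[C:4](=[O:9])[N:6](C)[SiH2:5]c1ccc([N+](=O)[O-])cc1`

Start with what hangs on the reacting atoms. The silicon, Si5, carries two hydrogens and a benzene ring with a nitro group on the carbon opposite. The nitrogen bonded to it, N6, carries one methyl group and the carbonyl carbon C4. C4 in turn carries a second methyl group and the oxygen O9, drawn with a double bond. That puts O9 two bonds away from N6, through C4. The reaction as drawn is `C[C:4](=[O:9])[N:6](C)[SiH2:5]c1ccc([N+](=O)[O-])cc1>>C/[C:4]([O:9][SiH2:5]c1ccc([N+](=O)[O-])cc1)=[N:6]\C`.

On the right-hand side, silicon sits on oxygen, and the nitrogen, still holding its methyl group, has a double bond to C4. The step drawn here, read from left to right, is a 1,3-shift of a silyl group from nitrogen to oxygen. Si5-O9 forms and Si5-N6 breaks. N6-C4 rises to a double bond and C4-O9 drops to a single bond. The benzene ring and the nitro group stand unchanged on both sides.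

The calculation located the saddle point and the minima on both sides at B3LYP-D3(BJ)/def2-SVP, and each other level here is a single point on those same geometries. Anyone who picks a barrier out of a paper has a barrier at some level, and the practical questions are plain. How high is the barrier to moving the silicon across? How far does that number differ from level to level? And what reaction energy comes with it at each level? Unless the sentence names something else, read every energy as electronic energy at B3LYP-D3(BJ)/def2-SVP in the gas phase and every barrier as measured from the reactant at its lowest located minimum.

Begin with the shifts away from the geometry's own level. Two of the other levels share a functional and differ in basis set, and they make a natural pair. In electronic energy in the gas phase, the change from B3LYP-D3(BJ)/def2-SVP to M06-2X/6-31G(d)//B3LYP-D3(BJ)/def2-SVP lowers the barrier, counted from the reactant at its lowest located minimum, by 1.2 kcal/mol. With the other basis set of the pair, in electronic energy in the gas phase, the change from B3LYP-D3(BJ)/def2-SVP to M06-2X/def2-TZVP//B3LYP-D3(BJ)/def2-SVP lowers the barrier, counted from the reactant at its lowest located minimum, by 1.1 kcal/mol.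

Then come three levels built on other functionals. Taking the first of them, in electronic energy in the gas phase, the change from B3LYP-D3(BJ)/def2-SVP to PBE0-D3(BJ)/def2-TZVP//B3LYP-D3(BJ)/def2-SVP lowers the barrier, counted from the reactant at its lowest located minimum, by 2.8 kcal/mol. For the second, in electronic energy in the gas phase, the change from B3LYP-D3(BJ)/def2-SVP to ωB97M-V/def2-TZVP//B3LYP-D3(BJ)/def2-SVP lowers the barrier, counted from the reactant at its lowest located minimum, by 2.3 kcal/mol. For the third, in electronic energy in the gas phase, the change from B3LYP-D3(BJ)/def2-SVP to ωB97X-D/6-311+G(d,p)//B3LYP-D3(BJ)/def2-SVP raises the barrier, counted from the reactant at its lowest located minimum, by 1.3 kcal/mol.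

Now the barriers themselves, taken in the same order and beginning with the geometry's own level. The barrier in electronic energy above the reactant at its lowest located minimum in the gas phase, always with the saddle point and the minima on both sides as optimised at B3LYP-D3(BJ)/def2-SVP, comes to 13.6 kcal/mol at B3LYP-D3(BJ)/def2-SVP, 12.4 kcal/mol at M06-2X/6-31G(d), 12.5 kcal/mol at M06-2X/def2-TZVP, 10.8 kcal/mol at PBE0-D3(BJ)/def2-TZVP, 11.3 kcal/mol at ωB97M-V/def2-TZVP and 14.9 kcal/mol at ωB97X-D/6-311+G(d,p).

That leaves the two ends of the step, the silicon on nitrogen and the silicon on oxygen. At the geometry's own level, the step carries a 5.6 kcal/mol reaction energy in electronic energy between the reactant and the product, each at its lowest located minimum at B3LYP-D3(BJ)/def2-SVP in the gas phase. The pair that shares a functional gives a 3.8 kcal/mol reaction energy in electronic energy between the reactant and the product, each at its lowest located minimum at M06-2X/6-31G(d)//B3LYP-D3(BJ)/def2-SVP in the gas phase and a 3.0 kcal/mol reaction energy in electronic energy between the reactant and the product, each at its lowest located minimum at M06-2X/def2-TZVP//B3LYP-D3(BJ)/def2-SVP in the gas phase. The remaining three levels give a 4.7 kcal/mol reaction energy in electronic energy between the reactant and the product, each at its lowest located minimum at PBE0-D3(BJ)/def2-TZVP//B3LYP-D3(BJ)/def2-SVP in the gas phase, a 4.0 kcal/mol reaction energy in electronic energy between the reactant and the product, each at its lowest located minimum at ωB97M-V/def2-TZVP//B3LYP-D3(BJ)/def2-SVP in the gas phase and a 7.2 kcal/mol reaction energy in electronic energy between the reactant and the product, each at its lowest located minimum at ωB97X-D/6-311+G(d,p)//B3LYP-D3(BJ)/def2-SVP in the gas phase.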